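Which groups sit on or next to the reacting atoms in `CC(C)/[CH:7]=[CH:9]/[CH:8]=[CH:5]\[CH:6]=[C:1]=O>>CC(C)[C@@H:7]1[CH:9]=[CH:8][CH:5]=[CH:6][C:1]1=O`? The step drawn here, read from left to right, is a six-electron ring closure of a dienylketene to a cyclohexa-2,4-dienone.

At one end of the open chain stands C1, the ketene carbon: it bears the oxygen by a double bond, carries no hydrogen, and is doubly bonded to C6 as well. At the other end stands C7, which carries one hydrogen and the isopropyl group. That group is the only substituent on the chain. C6, C5, C8 and C9, the carbons between the two ends, each carry one hydrogen.

How are these carbons linked as drawn? The chain runs C1, C6, C5, C8, C9, C7, with double bonds C1-C6, C5-C8 and C9-C7 and single bonds C6-C5 and C8-C9. The double bond C5-C8 is drawn cis, with C6 and C9 on the same side of it. The double bond C9-C7 is drawn trans, with C8 and the isopropyl group on opposite sides.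

Which bonds change? C1-C7 forms and joins the two ends of the chain; it is the one new bond between atoms, and no bond breaks. C1-C6, C5-C8 and C9-C7 each drop to a single bond. C6-C5 and C8-C9 each rise to a double bond. Every hydrogen stays on its carbon.

What is new in the product? A six-membered carbocycle has closed. C1 is now a ring ketone carbon, and C7 is a stereocentre, drawn as one configuration, that keeps its hydrogen and the isopropyl group.

Gas phase, electronic energies, barriers from the reactant at its lowest located minimum; the geometries come from B3LYP-D3(BJ)/def2-SVP. This step's barrier reads 10.0 kcal/mol at B3LYP-D3(BJ)/def2-SVP and 11.9 kcal/mol at B3LYP-D3(BJ)/def2-TZVP, a move by +1.9 kcal/mol. Among the 63 steps of its class computed alike the median move is +1.3 kcal/mol; between +0.9 kcal/mol and +1.7 kcal/mol lie eight of ten: this step lies over the upper end of that span. For a next step of this class computed alike: add the class's median to the barrier at B3LYP-D3(BJ)/def2-SVP and allow for 0.4 kcal/mol: so near the sum came to the barrier at B3LYP-D3(BJ)/def2-TZVP in eight of ten or more of these steps. This step's own sum, 11.3 kcal/mol, misses its barrier at B3LYP-D3(BJ)/def2-TZVP by 0.6 kcal/mol: more than the allowance.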